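How close can somebody with only the structures in hand come to the barrier and the transition state of this step?

Let us begin with what the forecaster could see, and what not. It saw the two structures, the bonds that change, the level and the medium, and it saw no number of the calculation. So let us look at the same drawing: `COC(=O)[C:6]#[N+:2][N-:8]C.c1ccc(C[C:4]#[CH:3])nc1>>COC(=O)[c:6]1[n:2][n:8](C)[c:4](Cc2ccccn2)[cH:3]1`. As drawn, from left to right, this step is a 1,3-dipolar cycloaddition of a nitrile imine to an alkyne. Partner A is `C[N-:8][N+:2]#[C:6]C(=O)OC`, which bears N2, C6 and N8, and partner B is `[CH:3]#[C:4]Cc1ccccn1`, which bears C3 and C4.

Read partner A from end to end: C6 carries the ester group, N2 stands in the middle and N8 carries a methyl group. In partner B, C3 carries the hydrogen of the triple bond, and C4 carries the pyridylmethyl group. Two bonds form, C6-C3 and N8-C4. With them, C6, N2, N8, C4 and C3 make up the five-membered ring of the drawn product. That much anyone can read off the page, and no length or energy stands in it.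

Now follow the forecaster. The forecaster reasoned that closing this ring would release a great deal of energy, and it concluded that the transition state should be early. The forecaster thought that C6 and C3 should carry the larger orbital coefficients of their partners, so it expected C6-C3 to be the more advanced bond. The forecaster reasoned that the pyridylmethyl group on C4 should delay N8-C4 further. It expected N8-C4 to be noticeably longer at the transition state. The forecaster assumed that both linear partners would have to bend toward the ring. It expected the ester group to ease that cost. The forecaster concluded with one figure for the barrier and one length for each forming bond.

Now open the calculation, and take the geometry of the saddle point to begin with. The optimised structure has C6-C3 at 2.28 Å at the transition state. The forecast of 2.25 Å for C6-C3 came out 0.03 Å too short, which counts as a hit. The second forming bond appears with N8-C4 at 2.55 Å. The forecast of 2.55 Å for N8-C4 came out exactly right, which counts as a hit. For scale, the path closes with C6-C3 at 1.42 Å at the product end of the path and N8-C4 at 1.37 Å.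

Distances alone leave open how far each bond has come, and for that we need a second measure. Here, by bond order is meant the Wiberg bond order in the IAO basis, by charge the IAO charge, at B3LYP-D3(BJ)/def2-SVP. The forming bonds appear with a C6-C3 bond order of 0.22 at the transition state and an N8-C4 bond order of 0.13. C6-C3 has covered 17% of the way to its product bond order, and N8-C4 has covered 11% of the way to its product bond order. On average the two forming bonds stand at 14% of their change in bond order. The blind forecast that the transition state would be early holds: the saddle point is early.

The bonds already present in the partners belong to the same snapshot, with an N2-N8 bond order of 1.55 at the transition state, a C6-N2 bond order of 1.96 and a C3-C4 bond order of 2.66. As for the course of the whole change, along the path the bonds change in one stage.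

With the geometry in place, we can turn to the energies. The level is PBE0-D3(BJ)/def2-TZVP//B3LYP-D3(BJ)/def2-SVP in the gas phase and the energies are given in electronic energy with zero-point energy, unless something else is named; a barrier is counted from the separated molecules. Across the whole arrow the calculation gives a reaction energy in electronic energy with zero-point energy between the separate, relaxed molecules of the two sides at PBE0-D3(BJ)/def2-TZVP//B3LYP-D3(BJ)/def2-SVP in the gas phase that comes to -112.3 kcal/mol.

Next, take the saddle point apart into its two partners. The electronic distortion energy of partner A at B3LYP-D3(BJ)/def2-SVP in the gas phase, 11.2 kcal/mol, is larger than that of partner B, 4.0 kcal/mol. Facing that cost stands an electronic interaction energy of -14.2 kcal/mol between the two distorted partners at the transition state at B3LYP-D3(BJ)/def2-SVP in the gas phase.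

That leaves the climb itself, and for it the computed answer is a 5.6 kcal/mol barrier in electronic energy with zero-point energy above the separated molecules at PBE0-D3(BJ)/def2-TZVP//B3LYP-D3(BJ)/def2-SVP in the gas phase. The blind forecast of 12.0 kcal/mol for the barrier in electronic energy with zero-point energy above the separated molecules at PBE0-D3(BJ)/def2-TZVP//B3LYP-D3(BJ)/def2-SVP in the gas phase came out 6.4 kcal/mol too high.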